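The 2-furyl member: `c1coc([N+:2](=[CH2:7])[CH-:3][C:1]2=[C:9]([CH3:5])CCC2)c1>>c1coc([N:2]([CH3:7])/[CH:3]=[C:1]2/CCC[C:9]2=[CH2:5])c1`

The cyclopropyl member: `C1C[C:1]([CH-:3][N+:2](C2CC2)=[CH2:7])=[C:9]([CH3:5])C1>>C1C/[C:1](=[CH:3]/[N:2](C2CC2)[CH3:7])[C:9](=[CH2:5])C1`

As drawn, from left to right, either reaction is a [1,6] shift of hydrogen from a methyl group, cis to the dipole on the far carbon of the vinyl group, to the methylene end of a vinyl azomethine ylide, giving an N-methyl-1-aminodiene.

Same in both members: the cyclopentene ring, the methyl group C5 on C9, and the chain of atoms running from C1 through C3 and N2 to the methylene carbon C7. The carbocycle has five ring atoms in every structure here. Bonds to hydrogen, again for both: H5-C7 forms and H5-C5 breaks. Along the chain the drawing changes as well: C5-C9 rises to a double bond, C1-C3 rises to a double bond, C9-C1 drops to a single bond, and N2-C7 drops to a single bond.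

The one group that changes is the group on N2: 2-furyl in the 2-furyl member, cyclopropyl in the cyclopropyl member. Note for later: the furan ring has five atoms, one of them oxygen, and is attached through the carbon next to that oxygen. The cyclopropyl ring has three carbons. The group sits next to C7, the carbon that takes up H5, and next to C3. Its own bond to N2 is drawn alike on both sides.

The products are neutral aminodienes: each has C7 as a methyl group on N2, beside the ring group, and C5 as a methylene end on the carbocycle.

Which barrier is the lower is said only for gaps over 1.0 kcal/mol; both levels use one set of geometries, optimised at B3LYP-D3(BJ)/def2-SVP; for either member a barrier is the height above the reactant at its lowest located minimum; the numbers compared are electronic energies in the gas phase.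

At B3LYP-D3(BJ)/def2-SVP, the 2-furyl member has a barrier of 2.3 kcal/mol and the cyclopropyl member one of 5.5 kcal/mol; the gap is 3.2 kcal/mol, and the lower barrier is the 2-furyl member's.

At ωB97M-V/def2-TZVP one finds a barrier of 4.9 kcal/mol for the 2-furyl member and of 7.7 kcal/mol for the cyclopropyl member: the 2-furyl member has the lower barrier, by 2.8 kcal/mol.

Going from B3LYP-D3(BJ)/def2-SVP to ωB97M-V/def2-TZVP, the barrier of the 2-furyl member moves by +2.6 kcal/mol, that of the cyclopropyl member by +2.2 kcal/mol; taken as the cyclopropyl member's barrier less the 2-furyl member's, the gap is +3.2 kcal/mol at B3LYP-D3(BJ)/def2-SVP and +2.8 kcal/mol at ωB97M-V/def2-TZVP, a move of 0.4 kcal/mol.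

For the 41 pairs counted in this class, which 49 reactions make up, the median size of a barrier's move is 2.2 kcal/mol, that of a gap's move 0.3 kcal/mol; 0.4 kcal/mol or less is the move of eight gaps in ten; among the 23 pairs with a called gap at B3LYP-D3(BJ)/def2-SVP the order is the same at ωB97M-V/def2-TZVP for 21, the other way round for none and too close to call for 2; this pair is among those counted.

With a further pair of the class in view, carry the gap over from B3LYP-D3(BJ)/def2-SVP to ωB97M-V/def2-TZVP unchanged and allow 0.4 kcal/mol, which covers eight cases of ten; a single barrier is another matter: its median move, 2.2 kcal/mol, is at least twice the gap's, 0.3 kcal/mol; these numbers leave aside how near either level comes to the truth.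

With 0.4 kcal/mol, the move of this pair's gap lies within the allowance of 0.4 kcal/mol; the order of the two holds, with the 2-furyl member the lower at B3LYP-D3(BJ)/def2-SVP as at ωB97M-V/def2-TZVP.

How often such an estimate holds was counted on some computed cases of the class; for further cases it may hold less often.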